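Look at the groups on the ring: in `CCO[C:5]1=[CH:4][CH:2]=[CH:3][C@@H:8]1[SiH:6](C)C>>CCO[C:5]1=[CH:8][C@@H:3]([SiH:6](C)C)[CH:2]=[CH:4]1` a dimethylsilyl group, through its silicon Si6, sits on C8, and an ethoxy group sits on C5, the ring neighbour of C8. The step drawn here, read from left to right, is a [1,5]-sigmatropic shift of a silyl group around a cyclopentadiene ring.

What is the reactant, atom by atom? It is a ring of five carbon atoms with two double bonds, one between C5 and C4 and one between C2 and C3. C8 is the one ring carbon with only single bonds: it is joined to C3 and C5, and it bears one hydrogen and Si6, which makes it a stereocentre as drawn. Si6 carries one hydrogen and two methyl groups. C2, C3 and C4 each bear one hydrogen, and C5 bears the ethoxy group through its oxygen and has no hydrogen.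

Which bonds must change? One bond breaks and one forms: Si6-C8 breaks, and Si6-C3 forms, with C3 being the other ring neighbour of C8. And the ring bonds? C8-C5 rises to a double bond, C2-C4 rises to a double bond, C3-C2 drops to a single bond, and C4-C5 drops to a single bond.

What is new in the product, `CCO[C:5]1=[CH:8][C@@H:3]([SiH:6](C)C)[CH:2]=[CH:4]1`? C3 is now the stereocentre of the ring, bearing Si6 and one hydrogen, while C8 keeps one hydrogen and C5 keeps the ethoxy group, now on a ring double bond to C8.

Geometries from B3LYP-D3(BJ)/def2-SVP; on them electronic energies in the gas phase, barriers from the reactant at its lowest located minimum. This step's barrier reads 19.4 kcal/mol at B3LYP-D3(BJ)/def2-SVP and 18.6 kcal/mol at B3LYP-D3(BJ)/def2-TZVP, a move by -0.8 kcal/mol. For that change the class's median is -0.1 kcal/mol over 212 steps computed alike; eight of ten lie between -0.5 kcal/mol and +0.3 kcal/mol; this step lies under the lower end of that span. Between B3LYP-D3(BJ)/def2-SVP and B3LYP-D3(BJ)/def2-TZVP the class's median move is small, -0.1 kcal/mol: on a next step of this class computed alike it is the allowance that counts: 0.4 kcal/mol around the barrier at B3LYP-D3(BJ)/def2-SVP with the median added, as in eight of ten or more of these steps. Tried on this step: 19.3 kcal/mol expected, 18.6 kcal/mol found at B3LYP-D3(BJ)/def2-TZVP: off by 0.7 kcal/mol, outside the allowance.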